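`CC[C@@]1(c2ccccc2Cl)CCCC[C:6]1=[O:3].[FeH2:8]<-1<-2(<-[P:5](C)(C)CC[NH:1]1CC[P:2]2(C)C)<-[C-]#[O+]`

The organic partner here is a cyclohexanone, with its carbonyl at C6-O3 and, on the neighbouring ring carbon, an ethyl group and an ortho-chlorophenyl ring. It carries no bond to iron, and you asked what it takes for a hydride to reach C6. Here is the step, with the cyclohexanone and the iron dihydride complex on the left, and the alkoxide and the iron cation on the right:

`CC[C@@]1(c2ccccc2Cl)CCCC[C:6]1=[O:3].[FeH2:8]<-1<-2(<-[P:5](C)(C)CC[NH:1]1CC[P:2]2(C)C)<-[C-]#[O+]>>CC[C@@]1(c2ccccc2Cl)CCCC[C@@H:6]1[O-:3].[FeH+:8]<-1<-2(<-[P:2](C)(CC[NH:1]2CC[P:5]1(C)C)C)<-[C-]#[O+]`

The step is the shift of a hydride from a pincer complex of iron to a carbonyl group, as far as the ion pair. At the start the two drawn molecules make up a single complex. The neural network potential OrbMol v2 yielded structures and energies. At the start Fe8 bears carbon monoxide and an amine pincer with two dimethylphosphino arms, alongside its hydrides H8a and H8b, and N1 carries H1. As drawn, C6-H8a forms, and Fe8-H8a breaks. The complex was treated as a singlet at all three points.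

The forecaster was given the drawing, the kind of step, the method and a note on the starting form, but no number. The forecaster judged that H8a, on a metal carrying a strong-field carbon monoxide and two electron-rich phosphine arms and lying opposite the other hydride or the carbonyl ligand, was strongly pushed off the iron and quite nucleophilic. It reasoned that H1 stayed on N1 yet acted as a hydrogen-bond donor to O3, holding the ketone near the metal in an outer-sphere arrangement and increasingly steadying the charge building on oxygen. It placed the main penalty at the ketone, where C6 stands beside a quaternary carbon bearing ethyl and the chlorinated aryl ring, and it judged that the electron-withdrawing aryl group helped only slightly while the small methyl groups of the pincer limited the clash. It therefore expected a moderate barrier, somewhat above that of an unhindered ketone. It reasoned that charge separation in the gas phase was costly, but that tight pairing between H1 and O3, attraction of oxygen to the vacated metal site and the remaining hydride and phosphines on the cation offset much of that, and that trading the carbonyl pi bond for a carbon-hydrogen bond helped too, leaving the step slightly uphill. It judged the saddle point somewhat early to central, with Fe8-H8a stretched modestly and the forming bond to C6 still long.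

Now for the calculated answer to your question. OrbMol v2 was fitted to ωB97M-V/def2-TZVPD, and a small network taught at this level on similar steps corrected its electronic energies. Electronic energies contain no zero-point energy, while a hydrogen moves in this step. Numbers mean gas-phase electronic energy, counted from the starting form. The calculation found a saddle point 12.7 kcal/mol above the start. The barrier counts from a single conformer and arrangement of the partners, and a lower one is not ruled out. On the barrier the forecaster named 13.0 kcal/mol, which is 0.3 kcal/mol too high.

The end lies 6.6 kcal/mol above the start, which leaves 6.1 kcal/mol for the reverse step. On the end minus the start the forecaster gave 3.0 kcal/mol, which is 3.6 kcal/mol too low. In the product C6 carries the former H8a and O3 as an alkoxide, and iron keeps H8b. The step ends at an ion pair, in which O3 is held by H1 on N1. At the end H8a still bridges to Fe8, a contact that is not drawn.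

Now the geometry of the saddle point. C6-H8a reads 1.63 Å at the top, and Fe8-H8a stands at 1.67 Å at the top. The guess of 1.55 Å for C6-H8a in the transition structure was 0.08 Å too short. For Fe8-H8a in the transition state the guess was 1.66 Å, 0.01 Å too short. At the top O3···H1 stands at 2.07 Å, and at the top N1-H1 comes to 1.03 Å. O3-C6 is 1.25 Å at the top. At the top Fe8-N1 comes to 2.08 Å, and at the top Fe8-P5 measures 2.22 Å. Fe8-P2 comes to 2.17 Å at the top, and Fe8-H8b is 1.55 Å at the top. No bond lengths are given for the start and the end, as too few were checked.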